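Student: Which bonds have to be made and which have to be broken in `c1n[c:5](C2CC2)[n:1][n:7][cH:4]1.Clc1ccc([C:3]#[CH:9])cc1>>Clc1ccc(-[c:3]2[cH:4]cn[c:5](C3CC3)[cH:9]2)cc1.[N:1]#[N:7]`?

Tutor: Two bonds have to be made, C4-C3 and C5-C9, and two have to be broken, C4-N7 and N1-C5. The step drawn here, read from left to right, is a Diels-Alder reaction of a triazine or pyridazine with an alkyne in which dinitrogen leaves in the same kinetic step. From the saddle point the path followed at this level leads down to the aromatic ring and dinitrogen and passes the bicyclic adduct's geometry without stopping at a minimum.

On the left stands `[cH:4]1cn[c:5](C2CC2)[n:1][n:7]1`, a six-membered ring of three nitrogen atoms and three carbon atoms. N1 and N7 are neighbours in this ring. C5 lies between N1 and the third ring nitrogen and carries a cyclopropyl group, while C4 is bonded to N7 and carries a hydrogen. C4 and C5 stand across the ring from each other, and they are the two triazine carbons that take up the alkyne. That partner, `[CH:9]#[C:3]c1ccc(Cl)cc1`, is a terminal alkyne: C3 carries a phenyl ring with a chlorine para to the alkyne, and C9 carries a hydrogen.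

On the right stand two molecules. The first, `Clc1ccc(-[c:3]2[cH:4]cn[c:5](C3CC3)[cH:9]2)cc1`, is a pyridine. The new C4-C3 bond joins the hydrogen-bearing C4 to the aryl-bearing C3, and the new C5-C9 bond joins the cyclopropyl-bearing C5 to the hydrogen-bearing C9. C3-C9, a triple bond in the alkyne, is a ring bond of the pyridine. In this ring C5 stands between C9 and the ring nitrogen. The second molecule, `[N:1]#[N:7]`, is dinitrogen, built from N1 and N7, and its N7-N1 bond is a triple bond, where the triazine has a ring bond.

The energies are electronic, in the gas phase; one set of geometries, optimised at B3LYP-D3(BJ)/def2-SVP, serves both levels; reaction energies are differences between the separate, relaxed molecules of the two sides. This step's reaction energy reads -98.2 kcal/mol at M06-2X/def2-TZVP and -99.7 kcal/mol at ωB97M-V/def2-TZVP; that is a shift of -1.5 kcal/mol. Among the 156 steps counted for this class, shifts run from -2.0 kcal/mol to -0.8 kcal/mol in eight cases of ten, with a median of -1.3 kcal/mol; this step is among those counted and lies inside that span. As to a further step of the class, the reaction energy at ωB97M-V/def2-TZVP is estimated as the one at M06-2X/def2-TZVP less 1.3 kcal/mol, give or take 0.7 kcal/mol, that span's farthest reach from its median; that margin is on the change of level alone. Applied to this step, the rule turns -98.2 kcal/mol into -99.5 kcal/mol (less 1.3 kcal/mol); the value computed at ωB97M-V/def2-TZVP is -99.7 kcal/mol, a gap of 0.2 kcal/mol, inside the margin.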